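Which bonds have to be made and which broken in `[CH:7]#[N+:5][NH-:2].C[C:4]#[C:3]c1ccccn1>>C[c:4]1[nH:2][n:5][cH:7][c:3]1-c1ccccn1`? Two bonds form, C7-C3 and N2-C4. No atom leaves: C7-N5 and C3-C4 are triple bonds on the left and bonds of a five-membered ring on the right. A careful reader checks the labels next. C4 carries the methyl group, C3 carries the pyridine ring, and C7 and N2 each keep their hydrogen. The formal charges on N5 and N2, plus and minus on the left, are gone from the product.

As drawn, from left to right, this step is a 1,3-dipolar cycloaddition of a nitrile imine to an alkyne.

A barrier is always a barrier at some level, so the first thing to ask of this one is where its geometry comes from. The saddle point and the minima on both sides were optimised at B3LYP-D3(BJ)/def2-SVP, and every other level here is a single point on those geometries. Three questions stay open. How high is the saddle point at the level of its own geometry? What do the single points give for it? And how far does each of them stand from the first value?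

For the energies, energies are given in electronic energy at B3LYP-D3(BJ)/def2-SVP in the gas phase and a barrier is counted from the separated molecules, unless something else is named. The optimisation level itself places the saddle point at a 5.4 kcal/mol barrier at B3LYP-D3(BJ)/def2-SVP in the gas phase, in electronic energy, above the separated molecules. The first single point gives a 6.3 kcal/mol barrier at M06-2X/6-31G(d)//B3LYP-D3(BJ)/def2-SVP in the gas phase, in electronic energy, above the separated molecules. The second single point yields an 8.9 kcal/mol barrier at ωB97X-D/6-311+G(d,p)//B3LYP-D3(BJ)/def2-SVP in the gas phase, in electronic energy, above the separated molecules.

What lies at the far end of the step, once the ring is closed? The optimised structures give a reaction energy of -111.9 kcal/mol at B3LYP-D3(BJ)/def2-SVP in the gas phase, in electronic energy, between the separate, relaxed molecules of the two sides. On those structures the first single point comes to a reaction energy of -117.8 kcal/mol at M06-2X/6-31G(d)//B3LYP-D3(BJ)/def2-SVP in the gas phase, in electronic energy, between the separate, relaxed molecules of the two sides. The second stands at a reaction energy of -113.7 kcal/mol at ωB97X-D/6-311+G(d,p)//B3LYP-D3(BJ)/def2-SVP in the gas phase, in electronic energy, between the separate, relaxed molecules of the two sides.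

That leaves the third question, and a sceptic wants it answered for each barrier in turn, in the same order of levels. For the first single point, with B3LYP-D3(BJ)/def2-SVP as the reference, M06-2X/6-31G(d)//B3LYP-D3(BJ)/def2-SVP moves the barrier, counted from the separated molecules, by no more than 0.9 kcal/mol, in electronic energy in the gas phase: the two values count as about the same. For the second, with B3LYP-D3(BJ)/def2-SVP as the reference, ωB97X-D/6-311+G(d,p)//B3LYP-D3(BJ)/def2-SVP gives a barrier, counted from the separated molecules, that is 3.5 kcal/mol higher, in electronic energy in the gas phase.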